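Student: What is bonded to what on each side of this step, and which bonds change?

Tutor: Start with the groups in the drawing, `C[C:4]1=[C:9](c2cccc(Cl)c2)[N:2](C)[C:3](=[O:1])[C:7]1=O>>C[C:4](/[C:9](c1cccc(Cl)c1)=[N:2]/C)=[C:7]=O.[C-:3]#[O+:1]`. The step drawn here, read from left to right, is a loss of carbon monoxide from a pyrrole-2,3-dione to an imidoylketene. The left side is a single molecule, a five-membered ring of four carbons and one nitrogen. N2 carries a methyl group and is bonded to C3 and C9. C3 is a carbonyl carbon with O1 as its oxygen, and its other ring neighbour is C7, another carbonyl carbon, whose oxygen carries no label. C7 is bonded to C4, which bears a methyl group. C4 is joined by the ring's double bond to C9, which bears a meta-chlorophenyl group.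

The right side holds two molecules. One is carbon monoxide, made of C3 and O1, with a formal negative charge on C3 and a formal positive charge on O1. C3-O1, a double bond on the left, is a triple bond on the right. The other molecule is an open chain that runs from the oxygen on C7 through C4 and C9 to N2. In that chain C7 has two neighbours, C4 and its oxygen, with a double bond to each. N2 has three bonded neighbours on the left and two on the right, C9 and its methyl carbon.

Two bonds break, N2-C3 and C3-C7, and these are the two bonds that tie C3 into the ring. No bond forms between atoms that were apart on the left side. Between atoms that stay joined, N2-C9 rises to a double bond, C7-C4 rises to a double bond, and C4-C9 drops to a single bond.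

The energies are electronic, in the gas phase; only the level of the energy changes: the geometries are those of B3LYP-D3(BJ)/def2-SVP; each reaction energy is taken between the separate, relaxed molecules of the two sides. This step's reaction energy is 42.6 kcal/mol at B3LYP-D3(BJ)/def2-SVP and 32.0 kcal/mol at ωB97M-V/def2-TZVP: the reaction energy shifts by -10.6 kcal/mol. Among the 226 steps counted for this class, the shift has a median of -10.5 kcal/mol, eight of ten from -11.2 kcal/mol to -9.6 kcal/mol; this step is among those counted and lies inside that span. Given a further step of the class, the reaction energy at ωB97M-V/def2-TZVP is estimated as the one at B3LYP-D3(BJ)/def2-SVP less 10.5 kcal/mol, give or take 0.9 kcal/mol, that span's farthest reach from its median; the margin is on the shift between the two levels alone, not on how accurate either level is. On this step: 42.6 kcal/mol less 10.5 kcal/mol gives 32.1 kcal/mol; the calculation at ωB97M-V/def2-TZVP has 32.0 kcal/mol, 0.1 kcal/mol away, inside the margin.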